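Bonds are where we begin, and here is the step as drawn: `O=C(C(F)(F)F)/[CH:1]=[S+:8]/[O-:5].C[C:2]#[C:9]Br>>C[C:2]1=[C:9](Br)[C@@H:1](C(=O)C(F)(F)F)[S:8][O:5]1`. Two bonds have to be made, C1-C9 and O5-C2, and neither of them exists yet in the two molecules we start from. No drawn bond has to break outright. C1-S8 drops to a single bond, and C9-C2, a triple bond in the alkyne, ends up as the double bond of the new ring. Let us read the groups off the structures. C9 carries the bromine and C2 the methyl group, while C1 carries a hydrogen and the carbonyl group with its trifluoromethyl group. S8 and O5 stay bonded to each other, so the product ring holds five atoms: C1, S8, O5, C2 and C9.

As drawn, from left to right, this step is a 1,3-dipolar cycloaddition of a sulfine (a thiocarbonyl oxide) to an alkyne. This sulfine has two forms, and this step starts from the one with the larger group on carbon across from the oxygen; its barrier and reaction energy count from that form alone.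

We locate the saddle point and the minima on both sides at B3LYP-D3(BJ)/def2-SVP, and every other level we use today is a single point on those geometries. At the saddle point the reacting atoms form a ring of five atoms, and the carbonyl group on C1 is s-trans: its oxygen stands on the side of its bond to C1 away from the double bond C1-S8. Our questions are plain. How high is this saddle point above the separated molecules? How far does that number differ from one level to the next, with the structures held as they are? And what does each level say of the reaction energy?

For this whole discussion, the level is B3LYP-D3(BJ)/def2-SVP in the gas phase, the energies are given in electronic energy and a barrier is counted from the separated molecules, unless something else is named. Our starting number is an 11.6 kcal/mol barrier above the separated molecules, in electronic energy at B3LYP-D3(BJ)/def2-SVP in the gas phase. The next single point gives a 12.3 kcal/mol barrier above the separated molecules, in electronic energy at PBE0-D3(BJ)/def2-SVP//B3LYP-D3(BJ)/def2-SVP in the gas phase. Keeping that functional and taking the next basis set, we write down an 18.7 kcal/mol barrier above the separated molecules, in electronic energy at PBE0-D3(BJ)/def2-TZVP//B3LYP-D3(BJ)/def2-SVP in the gas phase. The remaining single point, with a different functional and a different basis set, gives a 15.9 kcal/mol barrier above the separated molecules, in electronic energy at M06-2X/6-31G(d)//B3LYP-D3(BJ)/def2-SVP in the gas phase.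

Now the reaction energies, in that same order of levels. We begin with a reaction energy that comes to -67.7 kcal/mol between the separate, relaxed molecules of the two sides, in electronic energy at B3LYP-D3(BJ)/def2-SVP in the gas phase. Beside it we write a reaction energy that comes to -74.4 kcal/mol between the separate, relaxed molecules of the two sides, in electronic energy at PBE0-D3(BJ)/def2-SVP//B3LYP-D3(BJ)/def2-SVP in the gas phase. The single point after that yields a reaction energy that comes to -58.6 kcal/mol between the separate, relaxed molecules of the two sides, in electronic energy at PBE0-D3(BJ)/def2-TZVP//B3LYP-D3(BJ)/def2-SVP in the gas phase. The row on the board closes with a reaction energy that comes to -72.1 kcal/mol between the separate, relaxed molecules of the two sides, in electronic energy at M06-2X/6-31G(d)//B3LYP-D3(BJ)/def2-SVP in the gas phase.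

Next we set each barrier against the geometry's own level, again in that order. From B3LYP-D3(BJ)/def2-SVP to PBE0-D3(BJ)/def2-SVP//B3LYP-D3(BJ)/def2-SVP the barrier, counted from the separated molecules, moves by 0.7 kcal/mol: the two values count as about the same; both barriers are in electronic energy in the gas phase. From B3LYP-D3(BJ)/def2-SVP to PBE0-D3(BJ)/def2-TZVP//B3LYP-D3(BJ)/def2-SVP the barrier, counted from the separated molecules, rises by 7.1 kcal/mol; both barriers are in electronic energy in the gas phase. From B3LYP-D3(BJ)/def2-SVP to M06-2X/6-31G(d)//B3LYP-D3(BJ)/def2-SVP the barrier, counted from the separated molecules, rises by 4.3 kcal/mol; both barriers are in electronic energy in the gas phase.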